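`CC(C)[C:9](C)=[C:6]=O.FC(F)C[CH:5]=[O:4]`

C9-C5 and C6-O4 are the bonds to be made, and no bond is broken outright, in `CC(C)[C:9](C)=[C:6]=O.FC(F)C[CH:5]=[O:4]>>CC(C)[C@:9]1(C)[C:6](=O)[O:4][C@H:5]1CC(F)F`. As drawn, from left to right, this step is a [2+2] cycloaddition of a ketene with a carbonyl compound to a beta-lactone. On the left stands the ketene `C[C:9](=[C:6]=O)C(C)C`. Its C9 is double-bonded to C6, and C6 carries a second double bond to an oxygen that has no label. C9 bears a methyl group and an isopropyl group and has no hydrogen. The other partner is the aldehyde `[O:4]=[CH:5]CC(F)F`. Its C5 is double-bonded to O4 and bears one hydrogen and a methylene group, and that methylene leads on to a carbon with two fluorines and one hydrogen. On the right stands one molecule, `CC(C)[C@:9]1(C)[C:6](=O)[O:4][C@H:5]1CC(F)F`, with a four-membered ring. The ring runs from C9 to C6, from C6 to O4, from O4 to C5 and from C5 back to C9. C9-C6 drops to a single bond. C5-O4 drops to a single bond as well. The unlabelled oxygen on C6 is now the carbonyl oxygen of the lactone, and O4 is its ring oxygen. C9 and C5 are both drawn as stereocentres, each with its configuration fixed, and C9 now carries four carbon neighbours. Both levels are run on one set of geometries, from B3LYP-D3(BJ)/def2-SVP; each reaction energy is taken between the separate, relaxed molecules of the two sides; the energies are electronic, in the gas phase. This step's reaction energy is -35.7 kcal/mol at M06-2X/def2-TZVP and -37.8 kcal/mol at ωB97M-V/def2-TZVP: a shift of -2.1 kcal/mol. Within the class, over 383 counted steps, shifts run from -2.2 kcal/mol to -1.2 kcal/mol in eight cases of ten, with a median of -1.7 kcal/mol; this step, one of those counted, lies inside that span. As to a further step of the class, the estimate of the reaction energy at ωB97M-V/def2-TZVP is the value at M06-2X/def2-TZVP less 1.7 kcal/mol, give or take 0.5 kcal/mol (how far that span reaches from its median); the margin tells how well the one level can stand in for the other in this class, not how accurate either is. Applied to this step, the rule turns -35.7 kcal/mol into -37.4 kcal/mol (less 1.7 kcal/mol); the calculation at ωB97M-V/def2-TZVP has -37.8 kcal/mol, a gap of 0.4 kcal/mol, inside the margin.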